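The forecaster could see the drawn structures and the list of bonds that change, and it could see no number from the calculation. The step as drawn is `c1(n(c2c(cccn2)[c:3]([cH:4]1)[O:6][C:2](C)(C)[CH:5]=[CH2:9])-c1ccccc1)=O>>C[C:2](C)=[CH:5][CH2:9][C@H:4]1C(N(c2ccccc2)c2c([C:3]1=[O:6])cccn2)=O`. The drawing shows a Claisen shift of an allyl aryl ether.

In the reactant O6 joins the ring carbon C3 to C2, which carries two methyl groups and the vinyl carbon C5, and C4 next to C3 bears a hydrogen. Between reactant and product C9-C4 forms and C2-O6 breaks. O6-C3 rises to a double bond and C3-C4 becomes a single bond. C5-C2 becomes double and C9-C5 drops to a single bond.

The forecaster reasoned that the two methyl groups on C2 would weaken the bond to oxygen. It expected bond breaking to outrun bond making at the transition state. The forecaster pictured a dissociative saddle point, with an allyl fragment over an enolate-like oxygen. It expected C2-O6 to be stretched well beyond the same bond in an unsubstituted allyl system. The forecaster reasoned that the unsubstituted C9 could reach C4 easily, but it expected that contact to remain long. The forecaster thought that the electron richness of C4 should help the shift. It judged that the ring would give up less stabilisation than the ring of a simple phenyl ether. The forecaster argued that the new carbonyl group should help as well, and it inferred that the barrier would be lowered by these features.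

Throughout what comes next, gas-phase electronic energy is meant, counted from the path's first minimum. OrbMol v2 (a neural network potential) gave energies and geometries.

The step has a reaction energy of -10.4 kcal/mol, from start to end of the path. The computation shows a 26.0 kcal/mol barrier for it. The blind forecast of 27.0 kcal/mol for the barrier ended up 1.0 kcal/mol too high. The barrier rests on one starting conformer.

For the bonds, the Wiberg bond orders stem from GFN2-xTB. On the side of the two methyl groups, the saddle point has a bond order of 1.32 for C5-C2 in the transition structure and a bond order of 1.58 for C9-C5. On the ring side, the computed structure shows a bond order of 1.34 for C3-C4 and a bond order of 1.41 for O6-C3.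

The bond that breaks has a bond order of 0.34 for C2-O6. Its geometry shows C2-O6 at 1.45 Å at the reactant end of the path and a C2-O6 distance of 2.01 Å at the transition state. The guess of 2.30 Å for C2-O6 proved 0.29 Å too long.

The bond that forms carries a bond order of 0.28 for C9-C4. The product has C9-C4 of length 1.56 Å at the path's end, and the saddle point has C9-C4 measuring 2.27 Å in the transition state. The forecast of 2.45 Å for C9-C4 ended up 0.18 Å too long. The potential was built to copy ωB97M-V/def2-TZVPD. To match DFT on like steps, the energy of the saddle point was lowered by three tenths of a kcal/mol.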